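`C[N:5](C)[C:9](=O)[C:3]#[C:7]N`

A: Start with the bonds. N5-C7 forms and N5-C9 breaks. The reactant is `C[N:5](C)[C:9](=O)[C:3]#[C:7]N`, the product `C[N:5](C)[C:7](N)=[C:3]=[C:9]=O`.

B: So the dimethylamino group leaves the carbonyl carbon C9 and ends on C7, the alkyne carbon that already bears the amino group. What happens to the carbons in between?

A: C3-C7 drops to a double bond, and C9-C3 rises to a double bond. C3 is then the middle atom of a chain of cumulated double bonds that ends at the carbonyl oxygen.

B: And the atoms that take part at the saddle point?

A: N5, C9, C3 and C7. At the transition state the reacting atoms form a ring of four atoms.

B: Then the questions are how high the barrier of such a shift is, and how the number depends on the level that is named with it. Where do the geometries come from?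

A: The saddle point and the minima on both sides were optimised at one level, and every other level is a single point on those structures. As for the convention, the level is B3LYP-D3(BJ)/def2-SVP in the gas phase and the energies are given in electronic energy, unless something else is named; a barrier is counted from the minimum at the reactant end of the path.

B: Begin with the geometry's own level.

A: There the calculation finds a 56.4 kcal/mol barrier in electronic energy above the minimum at the reactant end of the path at B3LYP-D3(BJ)/def2-SVP in the gas phase. The product end comes with a reaction energy of -8.1 kcal/mol in electronic energy between the minima at the two ends of the path at B3LYP-D3(BJ)/def2-SVP in the gas phase.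

B: What is left when the dispersion term is taken out?

A: The same structures then have a 58.4 kcal/mol barrier in electronic energy above the minimum at the reactant end of the path at B3LYP/def2-SVP//B3LYP-D3(BJ)/def2-SVP in the gas phase. Put as a shift, at B3LYP-D3(BJ)/def2-SVP, in electronic energy, the D3(BJ) dispersion term lowers the barrier, counted from the minimum at the reactant end of the path, by 1.9 kcal/mol. For the two ends of the path this level yields a reaction energy of -6.8 kcal/mol in electronic energy between the minima at the two ends of the path at B3LYP/def2-SVP//B3LYP-D3(BJ)/def2-SVP in the gas phase.

B: Now the two levels with the other basis set. Which one do you take next?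

A: The one whose single points come out as a 56.7 kcal/mol barrier in electronic energy above the minimum at the reactant end of the path at M06-2X/def2-TZVP//B3LYP-D3(BJ)/def2-SVP in the gas phase. Against the geometry's own level, in electronic energy in the gas phase, the change from B3LYP-D3(BJ)/def2-SVP to M06-2X/def2-TZVP//B3LYP-D3(BJ)/def2-SVP moves the barrier, counted from the minimum at the reactant end of the path, by 0.2 kcal/mol, which counts as about the same. Its value for the whole step is a reaction energy of -5.8 kcal/mol in electronic energy between the minima at the two ends of the path at M06-2X/def2-TZVP//B3LYP-D3(BJ)/def2-SVP in the gas phase.

B: And the remaining level, for the step as a whole?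

A: It has a reaction energy of -5.7 kcal/mol in electronic energy between the minima at the two ends of the path at ωB97M-V/def2-TZVP//B3LYP-D3(BJ)/def2-SVP in the gas phase.

B: What does it make of the saddle point?

A: The computed value is a 53.3 kcal/mol barrier in electronic energy above the minimum at the reactant end of the path at ωB97M-V/def2-TZVP//B3LYP-D3(BJ)/def2-SVP in the gas phase.

B: How does that stand against the level of the geometry?

A: For this saddle point, in electronic energy in the gas phase, the change from B3LYP-D3(BJ)/def2-SVP to ωB97M-V/def2-TZVP//B3LYP-D3(BJ)/def2-SVP lowers the barrier, counted from the minimum at the reactant end of the path, by 3.2 kcal/mol.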